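Pentafluorophenyl member: `CS[C:2](=[S:4])[O:6][CH2:1][CH2:8]c1c(F)c(F)c(F)c(F)c1F>>CS[C:2]([SH:4])=[O:6].Fc1c(F)c(F)c([CH:8]=[CH2:1])c(F)c1F`. Cyanomethyl member: `CS[C:2](=[S:4])[O:6][CH2:1][CH2:8]CC#N>>CS[C:2]([SH:4])=[O:6].N#CC[CH:8]=[CH2:1]`. One class holds both reactions shown: taken from left to right as drawn, either one is a Chugaev elimination.

One change between the two structures: the group on C8 is a pentafluorophenyl ring in the pentafluorophenyl member and a cyanomethyl group in the cyanomethyl member. Left-hand side of each reaction: one molecule. In it, C2 carries a methylthio group, a double bond to S4 and a single bond to O6; O6 is bonded to C1, C1 to C8, and C8 holds H8 and the varied group. Right-hand side of each reaction: two molecules. One is an alkene made of C1 and C8 with the varied group attached. The other holds C2 with its methylthio group, plus O6, S4 and H8.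

Bond changes, the same in both members: the H8-S4 bond is new. H8-C8 breaks. C1-O6 breaks. C8-C1 rises to a double bond, O6-C2 rises to a double bond, and C2-S4 drops to a single bond.

Position of the varied group: it stands on C8 on both sides, and C8 is an atom whose bonds change. In the pentafluorophenyl member, a ring carbon is bonded directly to C8, and the five fluorines sit on the other ring carbons. In the cyanomethyl member, a methylene carbon is bonded directly to C8, and the cyano group is attached to that methylene, one carbon away from C8.

The four numbers rest on the structures optimised at B3LYP-D3(BJ)/def2-SVP, on which the harmonic frequencies are computed at the same level; the level B3LYP-D3(BJ)/def2-SVP and the gas phase are common to the four reaction energies; two reaction energies within 1.0 kcal/mol of each other are too close to call; otherwise the more negative one is named as the lower; one definition serves both members: right-hand side less left-hand side, taken between the separate, relaxed molecules of the two sides; the conditions behind a free energy are an ideal gas at 1 atm for each molecule, and 298.15 K; both reactions split one molecule into two; the entropy gained with the new free motion enters only the free energy, with a minus sign. For the reaction energy in electronic energy the calculation returns 14.4 kcal/mol for the pentafluorophenyl member and 16.0 kcal/mol for the cyanomethyl member; the two differ by 1.6 kcal/mol, with the pentafluorophenyl member the lower. In free energy the reaction energy of the pentafluorophenyl member is -3.4 kcal/mol and that of the cyanomethyl member -2.4 kcal/mol; the two differ by 1.0 kcal/mol: too close to call. Subtracting the pentafluorophenyl member's reaction energy from the cyanomethyl member's gives the energy of a formal exchange: the cyanomethyl member's reaction forwards, the pentafluorophenyl member's backwards. As the kind of energy changes, the pentafluorophenyl member's reaction energy shifts by -17.8 kcal/mol, the cyanomethyl member's by -18.4 kcal/mol; the difference reads +1.6 kcal/mol in electronic energy and +1.0 kcal/mol in free energy and so changes by 0.6 kcal/mol. For 124 counted pairs from 141 reactions of the class, a reaction energy shifts by 18.4 kcal/mol in the median, a difference by 0.6 kcal/mol (sizes only); eight in ten differences change by 1.0 kcal/mol at most; a lower member can be named in electronic energy in 96 pairs: in free energy the same member is lower in 85, the other in none, and the call is too close in 11; the pairs counted for the class include this pair. For one more pair from the class, the difference in electronic energy is kept as the estimate in free energy, with 1.0 kcal/mol either way covering eight cases out of ten; in 85 of the 96 ranked pairs the lower member stays the same; for a single reaction energy the median shift is 18.4 kcal/mol: at least twice a difference's 0.6 kcal/mol; the counts compare one setting with the other and give no verdict on the harmonic treatment. Held against that rule, this pair's difference changes by 0.6 kcal/mol, within the rule's 1.0 kcal/mol; the pentafluorophenyl member lies lower in electronic energy, while in free energy no lower member can be named.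

How often such an estimate holds was counted on some computed cases of the class; for further cases it may hold less often.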